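On a drawing like this I look at the groups on and next to the atoms that react: `COC(=O)C[C@@:7]1([N+:4](C)(C)[O-:3])CC[CH2:6]1>>COC(=O)C[C:7]1=[CH:6]CC1.C[N:4](C)[OH:3]`. The step drawn here, read from left to right, is a Cope elimination. The left side is one molecule, `COC(=O)C[C:7]1([N+:4](C)(C)[O-:3])CC[CH2:6]1`, and its ring has four carbon atoms. C7 is the ring carbon that bears the nitrogen N4, and it also bears a methylene link to the methyl ester. N4 has a formal positive charge and two methyl groups, and its oxygen, O3, has a formal negative charge. C6 is the ring carbon right beside C7, a methylene, and H6 is one of its two hydrogens. The right side is two molecules. One is `COC(=O)C[C:7]1=[CH:6]CC1`, which contains C6 and C7. The other is `C[N:4](C)[OH:3]`, which contains N4, O3 and H6. Two bonds break: C7-N4 and H6-C6. One new bond forms, H6-O3, which puts the hydrogen on the oxygen. C6-C7 rises to a double bond inside the ring, with the ester side chain at its C7 end. On the product side C6 bears one hydrogen, and neither N4 nor O3 has a formal charge. Throughout this class one molecule becomes two; the geometries, the harmonic frequencies and the energies all come from one level, B3LYP-D3(BJ)/def2-SVP in the gas phase; for both reaction energies the reactant side's energy is taken off the product side's: a difference between the separate, relaxed molecules of the two sides; each species counts as an ideal gas at 1 atm, 298.15 K. This step has an electronic reaction energy of 12.2 kcal/mol; in free energy it stands at -6.9 kcal/mol: a correction of -19.1 kcal/mol. The entropy term alone comes to -15.9 kcal/mol: two molecules move and turn freely where one did, and what was vibration is now free motion; the remaining -3.2 kcal/mol of the correction comes from zero-point energy and thermal enthalpy. For the 8,144 computed steps of whatever class in which one molecule becomes two, the largest with 24 non-hydrogen atoms, the correction has a median of -15.1 kcal/mol, and four in five lie between -17.1 kcal/mol and -13.3 kcal/mol; for a step whose class is not counted, that gives: electronic reaction energy less 15.1 kcal/mol, margin 2.0 kcal/mol. The margin is too narrow for some kinds of splitting, though, which take off about 18 kcal/mol. For the 66 steps counted in this class alone the correction has a median of -17.1 kcal/mol and spans -18.4 kcal/mol to -16.2 kcal/mol in four cases of five; this step lies under that range. Knowing the class sharpens the estimate: take 17.1 kcal/mol off the electronic reaction energy of a further step to reach the one in free energy, margin 1.3 kcal/mol, that range's farthest reach from its median; such a margin covers the correction alone and says nothing of how accurate either reaction energy is. Worked on this step, the rule by the count of molecules gives -2.9 kcal/mol; computed: -6.9 kcal/mol; 4.0 kcal/mol apart, outside the count's margin of 2.0 kcal/mol. By the class's median, 12.2 kcal/mol less 17.1 kcal/mol, the estimate for this step is -4.9 kcal/mol: a gap of 2.0 kcal/mol to the computed -6.9 kcal/mol, outside the class's margin of 1.3 kcal/mol; on this step the class's rule is the closer of the two.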